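Which bonds have to be made and broken in `FC(F)(F)[C:1]([O:7][CH2:9][C:4](F)=[CH2:5])=[NH:8]>>FC(F)(F)[C:1](=[O:7])[NH:8][CH2:5][C:4](F)=[CH2:9]`? As drawn, from left to right, this step is a [3,3]-sigmatropic rearrangement of an allylic imidate to an amide (the Overman type). One bond is new, N8-C5, and one is gone, O7-C9. What do you have on the left? The molecule is an imidate. C1 carries a trifluoromethyl group, a single bond to O7 and a double bond to N8, and N8 bears one hydrogen. From O7 you reach a chain of three carbons, C9, C4 and C5. C9 is a methylene carbon tied to O7, C4 is the middle carbon and bears a fluorine atom, and C5 is a methylene end, double-bonded to C4. And on the right? You have the amide: C1-O7 rises to a double bond, and N8-C1 drops to a single bond. N8 now holds C5 as well as its hydrogen. In the three-carbon chain, C9-C4 rises to a double bond and C4-C5 drops to a single bond. C9 is now the methylene end, with its two hydrogens, and the fluorine atom on C4 sits next to it. All energies are electronic energies in the gas phase; one set of geometries, optimised at B3LYP-D3(BJ)/def2-SVP, serves both levels; reaction energies are differences between the reactant and the product, each at its lowest located minimum. This step's reaction energy reads -19.8 kcal/mol at B3LYP-D3(BJ)/def2-SVP and -17.3 kcal/mol at ωB97M-V/def2-TZVP; the shift is +2.5 kcal/mol. For this class (279 counted steps), the same change of level shifts the reaction energy by +2.6 kcal/mol in the median, by +0.6 kcal/mol to +4.7 kcal/mol in eight of ten; this step is among those counted and lies inside that span. As to a further step of the class, its reaction energy at B3LYP-D3(BJ)/def2-SVP plus 2.6 kcal/mol stands for the one at ωB97M-V/def2-TZVP, with a margin of 2.1 kcal/mol, as far as that span reaches from the median; it is the shift's spread that the margin measures: how near either level comes to the true value is another matter. On this step: -19.8 kcal/mol plus 2.6 kcal/mol gives -17.2 kcal/mol, where ωB97M-V/def2-TZVP gives -17.3 kcal/mol; the difference, 0.1 kcal/mol, is inside the margin.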